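In `C/[C:5](=[CH:8]/[C:9](c1ccc([N+](=O)[O-])cc1)=[O:6])[O:4][SiH3:3]>>C[C:5](/[CH:8]=[C:9](/c1ccc([N+](=O)[O-])cc1)[O:6][SiH3:3])=[O:4]`, the bond to be made is O6-Si3 and the bond to be broken is O4-Si3. As drawn, from left to right, this step is a 1,5-shift of a silyl group between the two oxygens of a silyl enol ether of a 1,3-dicarbonyl compound. The reactant carries the silyl group on O4, and Si3 bears three hydrogens beside that oxygen. O4 is bonded to C5, a vinylic carbon that also holds a methyl group and is double-bonded to C8. C8 bears one hydrogen and is joined by a single bond to C9. C9 is a ketone carbon: it is double-bonded to O6 and carries a para-nitrophenyl group. The reactant is a silyl enol ether at one end of the carbon chain C5, C8, C9 and an aryl ketone at the other. On the double bond between C5 and C8, as drawn, O4 and C9 stand on the same side, and the methyl group stands on the opposite side from C9. O4 and O6 are linked through those three carbons, a chain of five atoms from the oxygen that gives up silicon to the oxygen that takes it up. As O6-Si3 forms and O4-Si3 breaks, C8-C5 drops to a single bond, C9-C8 rises to a double bond, O6-C9 drops to a single bond and C5-O4 rises to a double bond. In the product, C5 is a ketone carbon, part of an acetyl group on C8, and C9 bears the silyloxy oxygen O6 beside the para-nitrophenyl group, with O6 and C5 on the same side of the new double bond. Gas phase, electronic energies, barriers from the reactant at its lowest located minimum; the geometries come from B3LYP-D3(BJ)/def2-SVP. The barrier of this step: 5.1 kcal/mol at B3LYP/def2-SVP; 4.8 kcal/mol at B3LYP-D3(BJ)/def2-SVP; the move, -0.3 kcal/mol. Its class, 100 steps computed alike, has a median of -0.3 kcal/mol for that change, with eight of ten from -0.9 kcal/mol to +0.4 kcal/mol: this step lies inside that span. Between B3LYP/def2-SVP and B3LYP-D3(BJ)/def2-SVP the class's median move is small, -0.3 kcal/mol: on a next step of this class computed alike it is the allowance that counts: 0.7 kcal/mol around the barrier at B3LYP/def2-SVP with the median added, as in eight of ten or more of these steps. On this step itself 5.1 kcal/mol with the median added gives 4.8 kcal/mol, 0.0 kcal/mol from the 4.8 kcal/mol at B3LYP-D3(BJ)/def2-SVP: within that allowance; with nothing added the two barriers lie 0.3 kcal/mol apart; this step is itself among the 100 steps counted.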